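Look at the reactant `C[C:6]1=[C:4](C)C[NH:1][C:5](=O)C1` and read what sits around the reacting atoms. You have a six-membered ring. C6 and C4 share the ring's double bond, and each of them carries a methyl group. N1 bears a hydrogen and is joined to the carbonyl carbon C5. A methylene group links N1 to C4, and another methylene group links C5 to C6.

Now the product, `C[C:6]1([C:4]2(C)C[NH:1]2)C[C:5]1=O`. What has to happen to get there? N1-C5 breaks, so the six-membered ring opens at the amide link. N1-C4 forms, and with the methylene group already between these atoms a three-membered ring containing nitrogen closes. C5-C6 forms, and with the other methylene group a three-membered ring holding the carbonyl carbon closes. C4-C6 drops to a single bond, and it is the link that joins the two small rings of the product. How are the reacting atoms arranged at the saddle point? N1, C5, C6 and C4 form a ring of four atoms there.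

The saddle point and the minima on both sides of it were optimised at B3LYP-D3(BJ)/def2-SVP, and every other level is a single point on those structures. Two questions are open for you. How high is the barrier of this step? And how much does that number move when the level changes?

One convention comes before any energy: what follows is electronic energy at B3LYP-D3(BJ)/def2-SVP in the gas phase wherever nothing else is named, with each barrier counted from the minimum at the reactant end of the path.

As for the height of the climb, the calculation finds that, keeping the structures of the saddle point and of the minima on both sides as B3LYP-D3(BJ)/def2-SVP gave them, the barrier in electronic energy above the minimum at the reactant end of the path in the gas phase is 106.1 kcal/mol at B3LYP-D3(BJ)/def2-SVP, 106.3 kcal/mol at B3LYP/def2-SVP, 103.8 kcal/mol at M06-2X/def2-TZVP and 104.1 kcal/mol at ωB97M-V/def2-TZVP.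

Where does the path end? At the geometry's own level the calculation gives a reaction energy in electronic energy between the minima at the two ends of the path at B3LYP-D3(BJ)/def2-SVP in the gas phase that comes to 68.3 kcal/mol. Next in line, the calculation gives a reaction energy in electronic energy between the minima at the two ends of the path at B3LYP/def2-SVP//B3LYP-D3(BJ)/def2-SVP in the gas phase that comes to 68.2 kcal/mol. Then the calculation gives a reaction energy in electronic energy between the minima at the two ends of the path at M06-2X/def2-TZVP//B3LYP-D3(BJ)/def2-SVP in the gas phase that comes to 61.8 kcal/mol. The remaining level yields a reaction energy in electronic energy between the minima at the two ends of the path at ωB97M-V/def2-TZVP//B3LYP-D3(BJ)/def2-SVP in the gas phase that comes to 63.9 kcal/mol.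

Now set each barrier against that of the geometry's own level, in the same order. The calculation finds that going from B3LYP-D3(BJ)/def2-SVP to B3LYP/def2-SVP//B3LYP-D3(BJ)/def2-SVP, in electronic energy in the gas phase, moves the barrier, counted from the minimum at the reactant end of the path, by 0.3 kcal/mol, which counts as about the same. For the next level, going from B3LYP-D3(BJ)/def2-SVP to M06-2X/def2-TZVP//B3LYP-D3(BJ)/def2-SVP, in electronic energy in the gas phase, lowers the barrier, counted from the minimum at the reactant end of the path, by 2.3 kcal/mol. And for the remaining one, going from B3LYP-D3(BJ)/def2-SVP to ωB97M-V/def2-TZVP//B3LYP-D3(BJ)/def2-SVP, in electronic energy in the gas phase, lowers the barrier, counted from the minimum at the reactant end of the path, by 2.0 kcal/mol.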